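Look at the two molecules as drawn: `C/[N+:3]([O-:8])=[N:9]/C(F)(F)F` and `[CH:6]#[C:7]C(C)=O`. N3 carries a methyl group and the oxygen O8, and it is double-bonded to N9, which bears a trifluoromethyl group. In the partner, C7 carries the acetyl group, and C6 is the terminal alkyne carbon with its hydrogen. What has to happen? Two bonds form, N9-C6 and O8-C7, and a ring of five atoms closes. N9-N3 drops to a single bond, and the triple bond C6-C7 ends as the ring's double bond.

What would you expect from the drawing alone? The forecaster pictured a concerted cycloaddition with a reluctant dipole around N3. It reasoned that the frontier orbital match with this alkyne should be poor. It thought that the trifluoromethyl group would make N9 a poor nucleophilic end toward C6. It argued that the acetyl group should make C6 the natural electrophilic site, while O8 would have to bond to C7. It judged this pairing mismatched and expected the mismatch to push the barrier up. For the overall energy, the forecaster assumed that trading two pi bonds for two sigma bonds should release energy. It expected the weak nitrogen-oxygen and nitrogen-nitrogen single bonds of the ring to erode that gain.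

How high is the climb, then? Fix the convention: barriers are counted from the separated molecules; unless something else is named they are given in electronic energy, in the gas phase, at ωB97M-V/def2-TZVP//B3LYP-D3(BJ)/def2-SVP. For this saddle point the calculation finds a barrier of 21.0 kcal/mol in electronic energy above the separated molecules at ωB97M-V/def2-TZVP//B3LYP-D3(BJ)/def2-SVP in the gas phase. On the height of the climb, the blind forecast of 32.0 kcal/mol for the barrier in electronic energy above the separated molecules at ωB97M-V/def2-TZVP//B3LYP-D3(BJ)/def2-SVP in the gas phase lies 11.0 kcal/mol over the calculated value.

Where does the step end? It closes with a reaction energy in electronic energy between the separate, relaxed molecules of the two sides at ωB97M-V/def2-TZVP//B3LYP-D3(BJ)/def2-SVP in the gas phase that comes to -43.6 kcal/mol. The blind forecast of -8.0 kcal/mol for the reaction energy in electronic energy between the separate, relaxed molecules of the two sides at ωB97M-V/def2-TZVP//B3LYP-D3(BJ)/def2-SVP in the gas phase lies 35.6 kcal/mol over the calculated value.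

Now you can ask what that barrier means, so go through the kinds of energy. Put in the vibrations at zero kelvin and you get a barrier of 21.6 kcal/mol in electronic energy with zero-point energy above the separated molecules at ωB97M-V/def2-TZVP//B3LYP-D3(BJ)/def2-SVP in the gas phase. The enthalpy of activation is the enthalpy of the saddle point minus that of the separated molecules, with thermal energy and a pressure-volume term included. Going from electronic energy to enthalpy at B3LYP-D3(BJ)/def2-SVP in the gas phase moves the barrier, counted from the separated molecules, by 0.2 kcal/mol, which counts as about the same. What comes with free energy? The answer is a barrier of 34.3 kcal/mol in free energy (harmonic, 1 atm) above the separated molecules at ωB97M-V/def2-TZVP//B3LYP-D3(BJ)/def2-SVP in the gas phase. Treat the low modes after Grimme and you reach a barrier of 35.2 kcal/mol in free energy (low modes after Grimme, 1 atm) above the separated molecules at ωB97M-V/def2-TZVP//B3LYP-D3(BJ)/def2-SVP in the gas phase. And the standard state? Switching it, the harmonic treatment shows a barrier of 32.4 kcal/mol in free energy (harmonic, 1 M) above the separated molecules at ωB97M-V/def2-TZVP//B3LYP-D3(BJ)/def2-SVP in the gas phase. The Grimme treatment then shows a barrier of 33.3 kcal/mol in free energy (low modes after Grimme, 1 M) above the separated molecules at ωB97M-V/def2-TZVP//B3LYP-D3(BJ)/def2-SVP in the gas phase.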